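`N#CC[C:6]#[N+:1][S-:7].C[C:5]1=[CH:9]CCC1=O`

One change only: the group on C6. One reagent, `N#CCC#[N+][S-]`, has a cyanomethyl group there, and the other, `CC#[N+][S-]`, has a methyl group. Both meet the same partner, `C[C:5]1=[CH:9]CCC1=O`, whose own methyl group stays on C5 throughout.

Where does the change sit relative to the reacting atoms? Writing out the cyanomethyl case to keep the labels straight: `N#CC[C:6]#[N+:1][S-:7].C[C:5]1=[CH:9]CCC1=O>>C[C@:5]12C(=O)CC[C@H:9]1[C:6](CC#N)=[N:1][S:7]2`. C6-C9 forms and S7-C5 forms in the same step, closing a new ring through C6, N1, S7, C5 and C9, and C9-C5 drops to a single bond. C6 is therefore an atom that gains a bond. The varied group stands directly on it, and in the cyanomethyl member the cyano group sits one bond past the methylene carbon.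

Questions to keep open. How high is the barrier in each member? What happens at C6 itself at the transition state, and what happens at S7, the other end of the reagent? Where does each step end?

Barrier comes before anything else. Energies are given in electronic energy at ωB97M-V/def2-TZVP//B3LYP-D3(BJ)/def2-SVP in the gas phase, unless something else is named, and a barrier is counted from the separated molecules. For this pair, going from the cyanomethyl member to the methyl member raises the barrier in electronic energy above the separated molecules at ωB97M-V/def2-TZVP//B3LYP-D3(BJ)/def2-SVP in the gas phase by 3.1 kcal/mol, from 7.4 kcal/mol to 10.5 kcal/mol.

Now the two transition states, one bond at a time. Charges are IAO charges and bond orders are Wiberg bond orders in the IAO basis, at B3LYP-D3(BJ)/def2-SVP. C6 carries the group. The bond to ask about is C6-C9, and then S7-C5. How far has each one come in the two members, and what charges do the partner's atoms C9 and C5 carry? The two members are about the same in the share of its change in bond order that C6-C9 has made, the share of its change in bond order that S7-C5 has made, the charge on C9 and the charge on C5, all at the transition state. On the position along the path, the transition state is early in both members.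

That leaves the reagent's own reacting atoms. C6 is where the group was swapped, and its charge is the obvious thing to compare. At this atom, the charge on C6 at the transition state of the cyanomethyl member, 0.09 e, is more negative than that at the transition state of the methyl member, 0.12 e. Next, the sulfur end of the reagent. The cyanomethyl member shows S7 with a charge of 0.05 e at the transition state of the cyanomethyl member, and the methyl member has S7 with a charge of 0.03 e at the transition state of the methyl member.

Where does each step end? Both drawn products hold the new ring, with C6 double-bonded to N1 and S7 attached to C5. In the calculation, the reaction energy in electronic energy between the separate, relaxed molecules of the two sides at ωB97M-V/def2-TZVP//B3LYP-D3(BJ)/def2-SVP in the gas phase for the methyl member, -45.0 kcal/mol, is higher than that for the cyanomethyl member, -53.6 kcal/mol.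

One last check for later: the same pair of barriers at the level used for the geometries, to read beside the pair given above. The barrier in electronic energy above the separated molecules at B3LYP-D3(BJ)/def2-SVP in the gas phase for the methyl member, 4.4 kcal/mol, is higher than that for the cyanomethyl member, 1.6 kcal/mol.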